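Start with `C=[C:5]([CH:9]=[O:3])[C:7](=O)O` as drawn. C5 is the inner carbon of a terminal alkene, and it carries two carbonyl groups: the aldehyde, whose carbon is C9 and whose oxygen is O3, and the carboxylic acid, whose carbon is C7. In the product `C=[C:5]=[CH:9][O:3][C:7](=O)O` the acid carbon sits on O3, so the whole acid group has moved from carbon to the aldehyde oxygen. Written with labels, the step is `C=[C:5]([CH:9]=[O:3])[C:7](=O)O>>C=[C:5]=[CH:9][O:3][C:7](=O)O`.

What has to happen is plain from the two drawings. C7-O3 forms. C7-C5 breaks. C9-O3 drops to a single bond, and C9-C5 rises to a double bond, which leaves C5 with a double bond on each side, an allene. At the saddle point the reacting atoms C5, C9, O3 and C7 form a ring of four atoms.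

The saddle point and the minima on both sides of it were optimised at B3LYP-D3(BJ)/def2-SVP in the gas phase, and the further levels are single points on those geometries. How high is the climb for this shift of the acid group? How much does the answer depend on the level that is asked? And what does the dispersion term contribute by itself?

A word on the convention comes before any energy: what follows is electronic energy at B3LYP-D3(BJ)/def2-SVP in the gas phase wherever nothing else is named, with each barrier counted from the minimum at the reactant end of the path.

The dispersion term is the nearest change to look at: at B3LYP-D3(BJ)/def2-SVP, in electronic energy, the D3(BJ) dispersion term moves the barrier, counted from the minimum at the reactant end of the path, by 0.5 kcal/mol, which counts as about the same. Next come the two levels with another functional and another basis set. For one of them, set against B3LYP-D3(BJ)/def2-SVP, M06-2X/def2-TZVP//B3LYP-D3(BJ)/def2-SVP raises the barrier, counted from the minimum at the reactant end of the path, by 2.0 kcal/mol, both in electronic energy in the gas phase. For the other, set against B3LYP-D3(BJ)/def2-SVP, ωB97M-V/def2-TZVP//B3LYP-D3(BJ)/def2-SVP raises the barrier, counted from the minimum at the reactant end of the path, by 1.2 kcal/mol, both in electronic energy in the gas phase.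

Now the barriers themselves for this acid-group shift, level by level: the barrier in electronic energy above the minimum at the reactant end of the path in the gas phase, always with the saddle point and the minima on both sides as optimised at B3LYP-D3(BJ)/def2-SVP, comes to 72.7 kcal/mol at B3LYP-D3(BJ)/def2-SVP, 72.2 kcal/mol at B3LYP/def2-SVP, 74.7 kcal/mol at M06-2X/def2-TZVP and 73.8 kcal/mol at ωB97M-V/def2-TZVP.

That leaves the energy of the allene product against the starting acid. At the geometry's own level the calculation gives a reaction energy of 25.7 kcal/mol in electronic energy between the minima at the two ends of the path at B3LYP-D3(BJ)/def2-SVP in the gas phase. With the dispersion term left out comes a reaction energy of 24.6 kcal/mol in electronic energy between the minima at the two ends of the path at B3LYP/def2-SVP//B3LYP-D3(BJ)/def2-SVP in the gas phase. The third level has a reaction energy of 21.8 kcal/mol in electronic energy between the minima at the two ends of the path at M06-2X/def2-TZVP//B3LYP-D3(BJ)/def2-SVP in the gas phase. The fourth yields a reaction energy of 24.7 kcal/mol in electronic energy between the minima at the two ends of the path at ωB97M-V/def2-TZVP//B3LYP-D3(BJ)/def2-SVP in the gas phase.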